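Look at the two molecules before anything else. Methanol, `C[OH:4]`, carries a methyl group on O4 and the proton H4. Its partner, `[H]/[N:6]=[C:8](\C)[NH:5][N:7]=C`, has a central carbon C8 with a methyl group and two nitrogens on it: N6, drawn with a double bond to C8 and one hydrogen, and N5, drawn with a single bond to C8 and one hydrogen. N5 is joined to N7, and N7 is doubly bonded to a terminal methylene group.

What has to happen? The products are `[H]/[N:5]=[C:8](\C)[NH2:6]` and `C=[N:7][O:4]C`. The bond O4-H4 breaks and the bond N7-N5 breaks. The bond N6-H4 forms and the bond O4-N7 forms. In the drawing C8-N5 rises to a double bond and C8-N6 drops to a single bond. The reacting atoms form a ring of six atoms at the transition state.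

What would you expect from the structures alone? The forecaster reasoned that N6 should accept a proton readily. It thought that methanol would be a poor nucleophile and that N7 would be a reluctant electrophile. So the proton was expected to move first, and the forecaster argued that this would weaken the link from N5 to N7. Only then should the oxygen close on N7 while the nitrogen-nitrogen bond gives way. The forecaster judged that displacing a nitrogen leaving group from such a nitrogen would be costly, and it reasoned that the new nitrogen-oxygen bond would give back little energy early on. The forecaster concluded that the transition state should be late and that the path would run in two stages through its single saddle.

Now walk along the computed path with me. Two conventions come first: bond orders are Wiberg bond orders in the IAO basis, and what follows is electronic energy at B3LYP-D3(BJ)/def2-SVP in the gas phase wherever nothing else is named, with each barrier counted from the complex of the two partners.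

Where do the atoms of the ring stand at the reactant end? Watch the proton and the gap from oxygen to N7: 2% into the stretch of the path in which the bonds change, the electronic energy at B3LYP-D3(BJ)/def2-SVP in the gas phase stands at 26.1 kcal/mol above the complex of the two partners; N6-H4 is 1.70 Å long (bond order 0.15), O4-N7 is 2.30 Å long (0.04), O4-H4 is 0.99 Å long (0.73), N7-N5 is 1.42 Å long (1.02).

Next, turn to the proton's two bonds. Along the path N6-H4 and O4-H4 change together. For the proton's old bond and the nitrogen-nitrogen bond, the blind forecast that O4-H4 would change before N7-N5 along the path holds: along the path N7-N5 lags behind O4-H4.

Does the path split into separate parts? The forecast that the path would run in two stages does not hold: the path runs in one stage.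

Where is the top? The transition state comes at 57% of the stretch of the path in which the bonds change. On its position, the blind forecast that the transition state would be late holds: judged by how far the bond changes have come, the transition state is late.

How high is it? The calculation finds a 73.5 kcal/mol barrier in electronic energy above the complex of the two partners at B3LYP-D3(BJ)/def2-SVP in the gas phase. On the same geometries the second level has a 78.2 kcal/mol barrier in electronic energy above the complex of the two partners at ωB97M-V/def2-TZVP//B3LYP-D3(BJ)/def2-SVP in the gas phase. As to the height, the blind forecast of 46.0 kcal/mol for the barrier in electronic energy above the complex of the two partners at B3LYP-D3(BJ)/def2-SVP in the gas phase was 27.5 kcal/mol too low.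

Finally, go to the product end and look at the same four bonds once again: 98% into the stretch of the path in which the bonds change, the electronic energy at B3LYP-D3(BJ)/def2-SVP in the gas phase stands at 45.6 kcal/mol above the complex of the two partners; N6-H4 is 1.02 Å long (bond order 0.83), O4-N7 is 1.50 Å long (0.92), O4-H4 is 1.78 Å long (0.07), N7-N5 is 2.21 Å long (0.09).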